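`C[C:8]#[N+:9][CH-:4]/[C:7](C(F)(F)F)=[N:6]/C`

C8-N6 has to be made, and no bond has to be broken outright, in `C[C:8]#[N+:9][CH-:4]/[C:7](C(F)(F)F)=[N:6]/C>>C[c:8]1[n:9][cH:4][c:7](C(F)(F)F)[n:6]1C`. As drawn, from left to right, this step is a ring closure of a C-imidoyl nitrile ylide to an imidazole.

What does the reactant hold at its reacting atoms? It is an open chain. C8 carries a methyl group and is joined to N9 by a triple bond. N9 bears a formal positive charge and is singly bonded to C4. C4 bears a formal negative charge and one hydrogen, and a single bond joins it to C7. C7 carries the trifluoromethyl group and is doubly bonded to N6, and N6 carries the second methyl group. The two formal charges stand on neighbouring atoms, and the molecule as a whole is neutral.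

Which atoms have to meet? C8 and N6 stand at the two ends of the reacting chain, with N9, C4 and C7 between them. C8-N6 is the new bond, and it closes the ring.

What becomes of the bonds already present? Three of them change order. C4-C7, single as drawn, rises to a double bond. C7-N6 drops to a single bond. C8-N9, triple in the reactant, is a double bond in the product as drawn.

What is new in the product? It holds a five-membered ring of three carbons and two nitrogens, and it carries no formal charge. C8 now bears bonds to both ring nitrogens beside its methyl group, and N6 bears three single bonds.

Geometries from B3LYP-D3(BJ)/def2-SVP; on them electronic energies in the gas phase, barriers from the reactant at its lowest located minimum. This step's barrier is 1.5 kcal/mol at B3LYP-D3(BJ)/def2-SVP and 0.7 kcal/mol at ωB97M-V/def2-TZVP: it moves by -0.8 kcal/mol. That move has a median of -0.5 kcal/mol in its class (40 steps computed alike) and runs from -0.9 kcal/mol to +1.0 kcal/mol in eight of ten: this step lies inside that span. A small median move, -0.5 kcal/mol: what counts on a next step of this class computed alike is the allowance, 1.5 kcal/mol around the barrier at B3LYP-D3(BJ)/def2-SVP with the median added: it held in eight of ten or more of these steps. This step's own sum, 1.0 kcal/mol, misses its barrier at ωB97M-V/def2-TZVP by 0.3 kcal/mol: within the allowance; with nothing added the two barriers lie 0.8 kcal/mol apart; this step is itself among the 40 steps counted.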